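Both reactions start from the same partner, `[CH2-]/[N+](C)=C\C(C)C`, and differ in the alkyne alone. The chloro member is drawn as `CC(C)/[CH:1]=[N+:7](/C)[CH2-:4].Cl[C:9]#[CH:8]>>CC(C)[C@H:1]1[N:7](C)[CH2:4][C:9](Cl)=[CH:8]1`, and the ethyl member as `CC(C)/[CH:1]=[N+:7](/C)[CH2-:4].CC[C:9]#[CH:8]>>CC[C:9]1=[CH:8][C@H:1](C(C)C)[N:7](C)[CH2:4]1`. In each, C1 carries the isopropyl group, C4 is an unsubstituted methylene end, and N7, bonded to both, bears a methyl group. On the alkyne, C8 is the terminal carbon with its hydrogen, and C9 carries the group that varies: a chlorine atom in one member, an ethyl group in the other. The bonds C1-C8 and C4-C9 form in the same step, closing a five-membered ring through N7, and C1-N7 drops to a single bond and C8-C9 to a double bond. The varied group sits directly on C9, an atom that takes up a new bond.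

The forecaster reasoned that the barrier would depend mainly on how electron-poor and how polarizable the alkyne would be. It reasoned that chlorine would pull inductively on the triple bond and lower its empty orbital. Chlorine should also make the alkyne carbons more polarizable. The forecaster thought the ethyl group would do the opposite, weakly donating and raising that empty orbital. The forecaster judged the effect to be electronic and expected the chloro member to have the lower barrier. It guessed a size for the gap as well.

Unless something else is named, an energy here is an electronic energy at ωB97M-V/def2-TZVP on geometries from B3LYP-D3(BJ)/def2-SVP in the gas phase and a barrier is counted from the separated molecules. On the direction of the effect, the blind forecast that the chloro member would have the lower barrier holds: the barrier in electronic energy above the separated molecules at ωB97M-V/def2-TZVP//B3LYP-D3(BJ)/def2-SVP in the gas phase for the chloro member, -0.6 kcal/mol, is lower than that for the ethyl member, 1.5 kcal/mol. The blind forecast of 3.0 kcal/mol for the gap by which the chloro member would lie below the other, both barriers taken in electronic energy above the separated molecules at ωB97M-V/def2-TZVP//B3LYP-D3(BJ)/def2-SVP in the gas phase, came out 0.9 kcal/mol too large, which counts as a hit. In the calculation, the barrier in electronic energy above the separated molecules at ωB97M-V/def2-TZVP//B3LYP-D3(BJ)/def2-SVP in the gas phase of the ethyl member lies 2.1 kcal/mol above that of the chloro member.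

Turn now to the transition states. The charges are IAO charges and the bond orders are of Wiberg's kind, in the IAO basis, at B3LYP-D3(BJ)/def2-SVP. The group stands on C9. The next bond to ask about is C4-C9. C4-C9 at the transition state of the ethyl member, 2.50 Å, is shorter than that bond at the transition state of the chloro member, 2.55 Å. For the other new bond, C1-C8 at the transition state of the ethyl member, 2.51 Å, is shorter than that bond at the transition state of the chloro member, 2.70 Å. Within the chloro member, C4-C9 at the transition state of the chloro member, 2.55 Å, is shorter than C1-C8, 2.70 Å, and at the transition state of the chloro member, C4-C9 and C1-C8 are about equally far along. Within the ethyl member, C1-C8 at the transition state of the ethyl member, 2.51 Å, and C4-C9, 2.50 Å, are about the same, and C4-C9 and C1-C8 are about equally far along at the transition state of the ethyl member. Along the path, the transition state is early in both members. At C9 itself, the charge on C9 at the transition state of the ethyl member, -0.06 e, is more positive than that at the transition state of the chloro member, -0.13 e. Elsewhere among the reacting atoms, the two members are about the same in the charge on C1, the charge on C4 and the charge on C8, all at the transition state. At the end of the step, the reaction energy in electronic energy between the separate, relaxed molecules of the two sides at ωB97M-V/def2-TZVP//B3LYP-D3(BJ)/def2-SVP in the gas phase for the chloro member, -95.4 kcal/mol, is lower than that for the ethyl member, -86.8 kcal/mol.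

What about the barrier and the C1-C8 distance at the transition state?

In this pair the lower barrier in electronic energy above the separated molecules at ωB97M-V/def2-TZVP//B3LYP-D3(BJ)/def2-SVP in the gas phase goes with the longer C1-C8 distance at the transition state.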